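`C/[N:1]=[N+:8](\C)[N-:2]c1c(F)c(F)c(F)c(F)c1F.FC(F)(F)[C:7]#[CH:3]>>C[N:1]1[N:8](C)[N:2](c2c(F)c(F)c(F)c(F)c2F)[C:7](C(F)(F)F)=[CH:3]1`

`C/[N:1]=[N+:8](\C)[N-:2]c1c(F)c(F)c(F)c(F)c1F.C[C:7]#[CH:3]>>C[N:1]1[N:8](C)[N:2](c2c(F)c(F)c(F)c(F)c2F)[C:7](C)=[CH:3]1`

The two reactions drawn here belong to one class: read from left to right, each is a 1,3-dipolar cycloaddition of an azimine to an alkyne.

In both reactions the azimine is the same molecule, built on a chain of three nitrogens. N1 carries a methyl group and is drawn double-bonded to the central N8, which carries the second methyl group and the formal positive charge. N2, at the other end of the chain, carries the formal negative charge and a pentafluorophenyl ring. The other molecule in each reaction is a terminal alkyne: C3 is the end carbon and carries a hydrogen, C7 is the inner carbon, and a triple bond joins the two.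

Two bonds form, N1-C3 and N2-C7, and they tie the ends of the nitrogen chain to the two alkyne carbons. No bond breaks as drawn. C3-C7 drops to a double bond, and N1-N8 drops to a single bond.

The one group that changes sits on C7: a trifluoromethyl group in the trifluoromethyl member, a methyl group in the methyl member. It is bonded directly to a reacting atom, the carbon that takes up N2.

Each product is a neutral ring of five atoms, N1, N8, N2, C7 and C3, with both formal charges gone. Methyl groups stand on N1 and N8, the pentafluorophenyl ring on N2, a hydrogen on C3 and the changed group on C7.

A barrier means, for both members, the height above the separated molecules; one set of geometries, from B3LYP-D3(BJ)/def2-SVP, serves both levels; at 1.0 kcal/mol or less a gap counts as too close to call; electronic energy and the gas phase apply to every barrier here. At B3LYP/def2-SVP, the trifluoromethyl member has a barrier of 16.9 kcal/mol and the methyl member one of 20.8 kcal/mol; the gap is 3.9 kcal/mol, and the lower barrier is the trifluoromethyl member's. At B3LYP-D3(BJ)/def2-SVP the barrier is 8.4 kcal/mol for the trifluoromethyl member and 12.4 kcal/mol for the methyl member; the gap is 4.0 kcal/mol, and the lower barrier is the trifluoromethyl member's. Set against B3LYP/def2-SVP, B3LYP-D3(BJ)/def2-SVP moves the trifluoromethyl member's barrier by -8.5 kcal/mol and the methyl member's by -8.4 kcal/mol: the gap (the methyl member's barrier less the trifluoromethyl member's) goes from +3.9 kcal/mol to +4.0 kcal/mol and so moves by 0.1 kcal/mol. With 354 pairs of 297 reactions of this class counted, the sizes of the moves have these medians: 8.6 kcal/mol for a barrier, 0.4 kcal/mol for a gap; for eight of ten gaps the move is 0.8 kcal/mol or less; of the 214 pairs with a called gap at B3LYP/def2-SVP the order is the same at B3LYP-D3(BJ)/def2-SVP for 196, the other way round for 2 and too close to call for 16; this pair is one of those counted. Should a further pair of this class come up, the estimate of the gap at B3LYP-D3(BJ)/def2-SVP is the gap at B3LYP/def2-SVP, to within 0.8 kcal/mol in eight cases of ten; against a gap's 0.4 kcal/mol, a barrier's own median move is 8.6 kcal/mol: twice as much or more; how true either level is lies outside these numbers. For this pair the gap's move is 0.1 kcal/mol: within the 0.8 kcal/mol that covers eight cases of ten; the pair's order holds: the trifluoromethyl member has the lower barrier at B3LYP/def2-SVP and at B3LYP-D3(BJ)/def2-SVP.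

How often such an estimate holds was counted on some computed cases of the class; for further cases it may hold less often.

On the same geometries the more reliable ωB97M-V/def2-TZVP gives barriers of 15.3 kcal/mol for the trifluoromethyl member and 19.8 kcal/mol for the methyl member.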